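Two bonds form in `C[C:6](C)=[CH:9]O.N[CH:7]=[O:3]>>C[C:6]1(C)[C@@H:7](N)[O:3][C@@H:9]1O`: C6-C7 and C9-O3. As drawn, an enol with two methyl groups on its alkene and a formamide combine to an oxetane, a ring of four atoms that bears an amino group and a hydroxyl group; the alkene and the carbonyl group are drawn as single bonds in the product. For the enol and the amide, the reactant end of the path is one complex in which the two partners lie side by side.

Bond by bond, the Wiberg order (IAO basis, at B3LYP-D3(BJ)/def2-SVP) at the reactant end of the path, then at the transition state, then at the product end: C6-C7 0.00, 0.49, 0.92; C9-O3 0.00, 0.30, 0.94; C6-C9 1.77, 1.17, 0.95; C7-O3 1.69, 1.20, 0.90.

C6 is the alkene carbon with the two methyl groups and C7 the carbonyl carbon of the amide, while C9 bears the hydroxyl group and O3 is the carbonyl oxygen; of the bonds that form or break, C6-C7, which forms, has come furthest at the transition state, 53% of its change in bond order, and C9-O3, which forms, least, 31%.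

The IAO charges on the labelled atoms, at B3LYP-D3(BJ)/def2-SVP, in e, again at the reactant end of the path, the transition state and the product end: C6 -0.05, -0.11, 0.00; C9 0.04, 0.25, 0.28; O3 -0.46, -0.64, -0.44; C7 0.32, 0.30, 0.20.

O3 is joined to C7 in the amide and to both C7 and C9 in the oxetane, and at the transition state O3 is more negative than at the reactant end of the path, by 0.18 e, and than at the product end, by 0.20 e. C9, placed between C6 and its hydroxyl oxygen in the enol, becomes in the ring a carbon with two oxygen neighbours; the largest shift toward positive charge among the labelled atoms on the way to the transition state is C9's: 0.21 e. Signs left aside, there is more charge on the labelled atoms at the transition state than at the reactant end of the path or at the product end.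

Added up over the changing bonds that end at one atom, the Wiberg orders at the reactant end of the path, at the transition state and at the product end come to: O3 (C9-O3 and C7-O3): 1.69, 1.50, 1.84, lowest at the transition state; C9 (C9-O3 and C6-C9): 1.77, 1.47, 1.89, lowest at the transition state. Where a labelled atom with two or more changing bonds is more negative at the transition state than at either end of the path, the sum of these bonds' orders is lowest at the transition state, by 0.10 or more against both ends, in 95 of every 100 such atoms in the steps computed for this set as this one was, neither lowest nor highest by that much in 5, and highest in 0; O3 belongs to the 95 with the lowest sum at the transition state.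

With the reacting atoms in a ring of four atoms at the transition state, the calculation gives for the closure of the oxetane a barrier of 48.9 kcal/mol in electronic energy above the separated molecules at ωB97M-V/def2-TZVP//B3LYP-D3(BJ)/def2-SVP in the gas phase.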